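`[H]/[N:1]=[C:5]([C:8](C)=N)/[C:4](O)=[CH:9]\N`

How far apart do the two barriers of this step stand, and what margin do I keep on a further step of its kind?

Start with the two bonds at stake, C8-C9, which forms, and C5-C8, which breaks, in this reaction: `[H]/[N:1]=[C:5]([C:8](C)=N)/[C:4](O)=[CH:9]\N>>[H]/N=[C:8](\C)[CH:9](N)[C:4](O)=[C:5]=[NH:1]`. In this step, as in every member of its class, a carbon-carbon bond forms, a carbon-carbon bond breaks, a carbon-carbon single bond becomes a double bond and a carbon-carbon double bond becomes a single bond; the members are steps that start from one molecule, all from two public data sets and recomputed here. In the steps of one class the same bonds change and the same ones share an atom; the members have at most 10 non-hydrogen atoms.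

Now look at the reactant, an open chain. C5 is an imine carbon: it carries a double bond to N1, which bears one hydrogen, and single bonds to C4 and C8. C8 is a second imine carbon, with a methyl group and a double bond to an unlabelled nitrogen that bears one hydrogen. C4 bears a hydroxyl group and a double bond to C9, and C9 bears an amino group and one hydrogen. C8 and C9 are linked through C5 and C4. At the saddle point C4, C5, C8 and C9 form a ring of four atoms, and N1 lies outside it. In the same step C4-C5 rises to a double bond and C4-C9 drops to a single bond. What is new in the product is a ketenimine end: C5 stands between C4 and N1 with a double bond to each, and C9 now bears C8, C4, the amino group and one hydrogen.

The two barriers are taken from the minimum at the reactant end of the path; one level serves throughout, B3LYP-D3(BJ)/def2-SVP, for geometries and harmonic frequencies too; free energies are for an ideal gas at 1 atm, 298.15 K; in this class one molecule passes through the saddle point. To the electronic barrier are added the changes in zero-point energy and thermal enthalpy and the entropy term, which is minus the temperature times the change in entropy. For this step the calculation gives 83.8 kcal/mol in electronic energy and 80.6 kcal/mol in free energy: its correction is -3.2 kcal/mol. Taken alone the entropy term amounts to -0.3 kcal/mol; with one molecule, translation is kept and rotation nearly so, and what changes is vibration. The class is counted over 812 steps: their median correction is -2.1 kcal/mol, and four in five of them fall between -3.8 kcal/mol and -0.1 kcal/mol; the step told here lies inside that range. The rule to carry over: electronic barrier less 2.1 kcal/mol gives the barrier in free energy, within 2.0 kcal/mol for at least four in five counted steps. The rule's answer for this step is 81.7 kcal/mol, the calculated barrier 80.6 kcal/mol; they part by 1.1 kcal/mol: inside the margin.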